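Study notes on one step, drawn as `C/[N+:1]([CH2-:8])=[CH:5]/C.[CH:9]#[CH:3]>>C[N:1]1[CH2:8][CH:3]=[CH:9][C@H:5]1C`.

The forecaster pictured a three-atom dipole on N1 adding through its end carbons C8 and C5 across a triple bond. The step drawn here, read from left to right, is a 1,3-dipolar cycloaddition of an azomethine ylide to an alkyne. Partner A is `[CH2-:8]/[N+:1](C)=[CH:5]\C`, which bears N1, C5 and C8, and partner B is `[CH:9]#[CH:3]`, which bears C3 and C9.

First, what the drawing alone gives me. N1 carries a methyl group and is joined to both C5 and C8. C5 carries another methyl group and one hydrogen, while C8 is a bare methylene end. N1 bears a formal plus charge and C8 a formal minus charge, so partner A is neutral overall. The triple bond of partner B links C3 and C9. Two bonds form, C5-C9 and C8-C3, and a five-membered ring closes. C5-N1 drops to a single bond. In the product C3 and C9 are joined by a double bond.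

What should the climb look like from these structures alone? The forecaster reasoned that the frontier orbitals of this dipole would lie high. It reasoned that the end carbons would carry substantial negative character. Partner B was expected to be a small and accessible target. The forecaster expected the methyl group on C5 to add electron density at that end and make it less eager to bond, and so push the barrier up, but this premise is probably mistaken, since added electron density in itself tends to make such an electron-rich dipole more reactive. The methyl group on N1 was thought to have small direct effect.

Then the look of the transition state. The forecaster reasoned that a step this exothermic should pass through an early transition state with both new bonds still long. It judged that the two ends would differ. On its earlier premise, the bare methylene end C8 should bond more readily than C5 with its methyl group, so C8-C3 should be the shorter of the two new bonds. Both were expected to stay far from their final lengths.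

Now to the calculation: here the level is ωB97M-V/def2-TZVP//B3LYP-D3(BJ)/def2-SVP in the gas phase, energies are told in enthalpy and a barrier is measured from the separated molecules, save where something else is named. Start from the two ends of the step, where the calculation gives a reaction energy of -81.9 kcal/mol at ωB97M-V/def2-TZVP//B3LYP-D3(BJ)/def2-SVP in the gas phase, in enthalpy, between the separate, relaxed molecules of the two sides. The path runs in one stage. The saddle point stands at a barrier of 4.7 kcal/mol at ωB97M-V/def2-TZVP//B3LYP-D3(BJ)/def2-SVP in the gas phase, in enthalpy, above the complex of the two partners. Next comes a barrier of 1.9 kcal/mol at ωB97M-V/def2-TZVP//B3LYP-D3(BJ)/def2-SVP in the gas phase, in enthalpy, above the separated molecules. The blind forecast of 8.0 kcal/mol for the barrier in enthalpy above the separated molecules at ωB97M-V/def2-TZVP//B3LYP-D3(BJ)/def2-SVP in the gas phase was 6.1 kcal/mol too high.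

What does it cost the partners to reach that geometry? The electronic distortion energy of partner A at B3LYP-D3(BJ)/def2-SVP in the gas phase, 6.1 kcal/mol, and that of partner B, 5.4 kcal/mol, are about the same. Their contact at the saddle point brings an electronic interaction energy of -12.7 kcal/mol between the two distorted partners at the transition state at B3LYP-D3(BJ)/def2-SVP in the gas phase. And which frontier pairing is the closer one? The gap from the HOMO of partner B to the LUMO of partner A at B3LYP-D3(BJ)/def2-SVP, 8.1 eV, is larger than the gap from the HOMO of partner A to the LUMO of partner B at B3LYP-D3(BJ)/def2-SVP, 5.0 eV.

Next, the geometry of the saddle point, one new bond at a time. The optimised structure has C5-C9 measuring 2.50 Å at the transition state. The forecast of 2.45 Å for C5-C9 was 0.05 Å too short, which counts as a hit. On the methylene side the calculation has C8-C3 measuring 2.50 Å. The forecast of 2.30 Å for C8-C3 was 0.20 Å too short. For scale, the product end of the path has C5-C9 measuring 1.51 Å at the product end of the path and C8-C3 measuring 1.50 Å. Along the path C8-C3 and C5-C9 change together.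

Bond orders are the other yardstick, worth noting for later. Bond orders are Wiberg bond orders in the IAO basis, at B3LYP-D3(BJ)/def2-SVP. At the saddle point the calculation shows C5-C9 with a bond order of 0.21 at the transition state and C8-C3 with a bond order of 0.23. The bonds already present in the drawing stand at C5-N1 with a bond order of 1.33, C9-C3 with a bond order of 2.71 and C8-N1 with a bond order of 1.33.

How far along is the bond making? C5-C9 has made 19% of its change in bond order, and C8-C3 has made 19% of its change in bond order. C8-C3 and C5-C9 are about equally far along at the transition state. On average the two forming bonds stand at 19% of their change in bond order at the transition state. The blind forecast that the transition state would be early holds: this is an early transition state.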